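`ClC(Cl)=[C:3]([NH+:2]1CCC1)[O-:1].[OH2:9]`

Question: by what path does this step carry a proton from N2 to O1, and how high is its barrier?

Answer: the reaction as drawn is `ClC(Cl)=[C:3]([NH+:2]1CCC1)[O-:1].[OH2:9]>>ClC(Cl)=[C:3]([N:2]1CCC1)[OH:1].[OH2:9]`. As drawn, from left to right, this step is a proton transfer step of an addition of a nitrogen nucleophile to a heterocumulene (the proton moves in the zwitterion over one relay molecule).

At the reactant end of the path, N2 is a member of a four-membered ring of one nitrogen and three carbon atoms, bears H2 and has a formal positive charge. C3 is bonded to N2 and O1, and a double bond joins C3 to the carbon that bears the two chlorine atoms. O1 has a formal negative charge. The second molecule is water, with O9 bonded to H9. Two bonds must form, H2-O9 and O1-H9, and two must break, H2-N2 and O9-H9. H2 thus passes from N2 to O9, and H9 passes from O9 to O1, which leaves N2 and O1 neutral.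

For the bonds, the bond orders are of Wiberg's kind, in the IAO basis and the charges are IAO charges. For the energies, the level is B3LYP-D3(BJ)/ma-def2-SVP (with p functions on hydrogen) in a conductor-like polarizable continuum model of water, the energies are given in electronic energy and a barrier is counted from the complex of the two partners, unless something else is named; the geometries were optimised in that medium too.

For H2 and H9, once 26% of the stretch of the path in which the bonds change lies behind, the electronic energy at B3LYP-D3(BJ)/ma-def2-SVP (with p functions on hydrogen) in a conductor-like polarizable continuum model of water has come to 3.0 kcal/mol above the complex of the two partners; H2-O9 measures 1.54 Å (bond order 0.18), O1-H9 measures 1.53 Å (0.19), H2-N2 measures 1.06 Å (0.70), O9-H9 measures 1.01 Å (0.68).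

Where does the transition state lie? 53% of the stretch of the path in which the bonds change lies before the transition state.

How high does it stand? The calculation gives a 10.3 kcal/mol barrier above the complex of the two partners, in electronic energy at B3LYP-D3(BJ)/ma-def2-SVP (with p functions on hydrogen) in a conductor-like polarizable continuum model of water. Beside it stands an 11.1 kcal/mol barrier above the complex of the two partners, in electronic energy at ωB97M-V/def2-TZVP//B3LYP-D3(BJ)/ma-def2-SVP (with p functions on hydrogen) in a conductor-like polarizable continuum model of water.

By the bond orders, is this transition state early, central or late? Early or late is judged here by the bond orders: on average the four forming and breaking bonds have come 51% of their way at the transition state (early under 40%, late over 60%), which makes it central; the place on the way, in per cent of the stretch, is a second measure.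

Of the two forming bonds, which has come further at the transition state? At the transition state, H2-O9 is less advanced than O1-H9. And at O9, which of its two bonds has changed further? At the transition state, O9-H9 is further along than H2-O9. Which of the two breaking bonds has come further? O9-H9 is further along than H2-N2 at the transition state.

Do H2-O9 and H2-N2 change together or one after the other? Along the path H2-O9 and H2-N2 change together. Along the path the bonds change in one stage.

Past the transition state, the pair to read is H2-N2 and O9-H9: once 94% of the stretch of the path in which the bonds change lies behind, the electronic energy at B3LYP-D3(BJ)/ma-def2-SVP (with p functions on hydrogen) in a conductor-like polarizable continuum model of water has come to 1.8 kcal/mol above the complex of the two partners; H2-O9 measures 1.00 Å (bond order 0.72), O1-H9 measures 1.00 Å (0.69), H2-N2 measures 1.71 Å (0.15), O9-H9 measures 1.61 Å (0.16). For the step as a whole, the calculation finds a reaction energy of 0.8 kcal/mol between the minima at the two ends of the path, in electronic energy at B3LYP-D3(BJ)/ma-def2-SVP (with p functions on hydrogen) in a conductor-like polarizable continuum model of water.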